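I start from the drawing: `C[C:4]1=[CH:2][CH:12]=[C:8](C(F)(F)F)[CH2:5][CH2:3]1.[CH:10]#[CH:7]>>C[c:4]1[cH:2][cH:12][c:8](C(F)(F)F)[cH:5][cH:3]1.[CH2:10]=[CH2:7]`.

Two bonds have to form, H5-C10 and H3-C7. Two bonds have to break, H5-C5 and C3-H3. So H5 leaves C5 and lands on C10, and H3 leaves C3 and lands on C7.

The step drawn here, read from left to right, is a transfer of two hydrogens from a cyclohexadiene to an alkyne, drawn as one step.

Now I read the partners. The ring of `C[C:4]1=[CH:2][CH:12]=[C:8](C(F)(F)F)[CH2:5][CH2:3]1` has six atoms. The trifluoromethyl group stands on C8 and the methyl group on C4. C5 and C3 are neighbours in that ring, and each carries the hydrogen that leaves. In `C[c:4]1[cH:2][cH:12][c:8](C(F)(F)F)[cH:5][cH:3]1`, C5 and C3 each keep one hydrogen. C10 and C7 are the two carbons of `C#C`, and they end as the two carbons of `C=C`.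

So the ends are clear. How high is the saddle point between them? Is that height one number or several? Which kind of energy, which level and which medium am I quoting?

I need a convention for that height, and I fix it now: unless the sentence names something else, read every energy as electronic energy at ωB97M-V/def2-TZVP on geometries from B3LYP-D3(BJ)/def2-SVP in the gas phase and every barrier as measured from the separated molecules.

I begin with the bare electronic energy. The calculation gives a barrier that comes to 33.2 kcal/mol above the separated molecules, in electronic energy at ωB97M-V/def2-TZVP//B3LYP-D3(BJ)/def2-SVP in the gas phase.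

Now I go through the kinds of energy, one at a time. Zero-point energy is the vibrational energy a molecule keeps even in its lowest state. I put that term in and reach a barrier that comes to 30.5 kcal/mol above the separated molecules, in electronic energy with zero-point energy at ωB97M-V/def2-TZVP//B3LYP-D3(BJ)/def2-SVP in the gas phase. Enthalpy is the next kind, and I write down a barrier that comes to 29.6 kcal/mol above the separated molecules, in enthalpy at ωB97M-V/def2-TZVP//B3LYP-D3(BJ)/def2-SVP in the gas phase. Free energy comes next, and I note a barrier that comes to 40.4 kcal/mol above the separated molecules, in free energy (harmonic, 1 atm) at ωB97M-V/def2-TZVP//B3LYP-D3(BJ)/def2-SVP in the gas phase. I change the treatment of the low modes and get a barrier that comes to 40.7 kcal/mol above the separated molecules, in free energy (low modes after Grimme, 1 atm) at ωB97M-V/def2-TZVP//B3LYP-D3(BJ)/def2-SVP in the gas phase.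

Now the standard state. The harmonic treatment gives a barrier that comes to 38.5 kcal/mol above the separated molecules, in free energy (harmonic, 1 M) at ωB97M-V/def2-TZVP//B3LYP-D3(BJ)/def2-SVP in the gas phase. The treatment of low modes gives a barrier that comes to 38.8 kcal/mol above the separated molecules, in free energy (low modes after Grimme, 1 M) at ωB97M-V/def2-TZVP//B3LYP-D3(BJ)/def2-SVP in the gas phase.

That settles the kinds. I go back to electronic energy, hold the geometries still and swap the level. Keeping the structures of the saddle point and of the minima on both sides as B3LYP-D3(BJ)/def2-SVP gave them, the barrier in electronic energy above the separated molecules in the gas phase is 22.3 kcal/mol at B3LYP-D3(BJ)/def2-SVP, 29.2 kcal/mol at B3LYP/6-31G(d), 30.9 kcal/mol at M06-2X/6-31G(d), 27.3 kcal/mol at ωB97X-D/def2-SVP and 33.2 kcal/mol at ωB97M-V/def2-TZVP.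

I take each shift in turn. To begin, set against B3LYP-D3(BJ)/def2-SVP, B3LYP/6-31G(d)//B3LYP-D3(BJ)/def2-SVP raises the barrier, counted from the separated molecules, by 6.9 kcal/mol; both barriers are in electronic energy in the gas phase. Next, set against B3LYP-D3(BJ)/def2-SVP, M06-2X/6-31G(d)//B3LYP-D3(BJ)/def2-SVP raises the barrier, counted from the separated molecules, by 8.6 kcal/mol; both barriers are in electronic energy in the gas phase. Then, set against B3LYP-D3(BJ)/def2-SVP, ωB97X-D/def2-SVP//B3LYP-D3(BJ)/def2-SVP raises the barrier, counted from the separated molecules, by 5.0 kcal/mol; both barriers are in electronic energy in the gas phase.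

The medium is my last question, with two continuum models for each of two solvents. For the opening solvent, at B3LYP-D3(BJ)/def2-SVP, in electronic energy, a conductor-like polarizable continuum model of acetonitrile in place of the gas phase raises the barrier, counted from the separated molecules, by 1.6 kcal/mol. With its second model, at B3LYP-D3(BJ)/def2-SVP, in electronic energy, the SMD (solvation model based on density) continuum model of acetonitrile in place of the gas phase raises the barrier, counted from the separated molecules, by 1.6 kcal/mol. I switch solvent, and at B3LYP-D3(BJ)/def2-SVP, in electronic energy, a conductor-like polarizable continuum model of toluene in place of the gas phase moves the barrier, counted from the separated molecules, by 0.9 kcal/mol: the two values count as about the same. With the second model again, at B3LYP-D3(BJ)/def2-SVP, in electronic energy, the SMD (solvation model based on density) continuum model of toluene in place of the gas phase moves the barrier, counted from the separated molecules, by 0.9 kcal/mol: the two values count as about the same.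

That leaves the far end of the step. The step has a reaction energy that comes to -46.6 kcal/mol between the minima at the two ends of the path, in electronic energy at ωB97M-V/def2-TZVP//B3LYP-D3(BJ)/def2-SVP in the gas phase. It also has a reaction energy that comes to -50.8 kcal/mol between the minima at the two ends of the path, in electronic energy at B3LYP-D3(BJ)/def2-SVP in the gas phase.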